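Question: for the fragmentation of `CN(O)NCN` into `[H]/N=C/N`, `C=NO` and `[H][H]`, how high is the barrier, how long are the breaking bonds at the saddle point, and where along the path does that saddle point lie?

The forecaster could see the drawn structures, the bonds that change, and the level and medium of the calculation. It could see no energy, no length and no bond order. The labelled reaction is `N[CH2:7][NH:9][N:4](O)[CH3:3]>>[H]/[N:9]=[CH:7]/N.O[N:4]=[CH2:3].[H][H]`. As drawn, N4 carries the hydroxyl group and the methyl carbon C3, and N9 links N4 to C7, which carries the amino group. C7-H7 breaks, C3-H3 breaks and N4-N9 breaks, while H7-H3 forms. C7-N9 rises to a double bond and C3-N4 rises to a double bond. The reacting atoms close a ring of six atoms at the transition state.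

The forecaster reasoned that the hydroxyl group on N4 would leave the bond between the two nitrogen atoms weak and easy to stretch. It thought that the oxygen lone pair should stabilise one fragment and that the amino group on C7 should stabilise the other. The forecaster concluded that a favourable fragmentation would pull the barrier down. It reasoned that two bonds from carbon to hydrogen and one bond between heteroatoms would have to give way in one motion, so the barrier should remain a demanding one. For the geometry, the forecaster pictured the bonds from carbon to hydrogen as stretched yet still holding, and it pictured N4-N9 as considerably elongated. The saddle point was expected to be central.

Now the computed geometry, beginning with the bond between the nitrogen atoms. The optimised structures have an N4-N9 distance of 1.39 Å at the reactant end of the path and an N4-N9 distance of 2.27 Å at the transition state. On that distance, the forecast of 2.05 Å for N4-N9 is 0.22 Å shorter than the calculated value. The methyl end comes next, where the path starts with a C3-H3 distance of 1.10 Å at the reactant end of the path and reaches a C3-H3 distance of 1.30 Å at the transition state. The forecast of 1.45 Å for C3-H3 is 0.15 Å longer than the calculated value and counts as a hit. On the other carbon the saddle point shows a C7-H7 distance of 1.40 Å, and the two hydrogen atoms stand at an H7-H3 distance of 1.01 Å. The motion across the saddle point has a single imaginary frequency of 1452i cm-1; of the stretching of the four forming and breaking bonds in the imaginary mode, H7-H3 makes up 44%, and of the stretching of the four forming and breaking bonds in the imaginary mode, N4-N9 makes up 0%.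

How far has each bond come? A convention is needed here: charges are IAO charges and bond orders are Wiberg bond orders in the IAO basis. In these terms, N4-N9 has covered 66% of the way to its product bond order at the transition state, and H7-H3 has covered 35% of the way to its product bond order. For the two bonds from carbon to hydrogen, C7-H7 has covered 51% of the way to its product bond order, and C3-H3 has covered 43% of the way to its product bond order. The two bonds from carbon to nitrogen show a bond order of 1.45 for C7-N9 and a bond order of 1.38 for C3-N4. Over the whole set, the four forming and breaking bonds have made 49% of their change in bond order on average. As to the place of the saddle point, the blind forecast that the transition state would be central holds: the saddle point is central.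

What remains is the energy. For everything that comes now, the level is B3LYP-D3(BJ)/def2-SVP in the gas phase and the energies are given in electronic energy, unless something else is named; a barrier is counted from the minimum at the reactant end of the path. The fragmentation has a -7.4 kcal/mol reaction energy in electronic energy between the minima at the two ends of the path at B3LYP-D3(BJ)/def2-SVP in the gas phase. Single points on the same geometries yield a barrier in electronic energy above the minimum at the reactant end of the path at M06-2X/def2-TZVP//B3LYP-D3(BJ)/def2-SVP in the gas phase that comes to 74.9 kcal/mol. A further functional yields a barrier in electronic energy above the minimum at the reactant end of the path at ωB97M-V/def2-TZVP//B3LYP-D3(BJ)/def2-SVP in the gas phase that comes to 73.5 kcal/mol. At the level of the geometry itself the calculation finds a barrier in electronic energy above the minimum at the reactant end of the path at B3LYP-D3(BJ)/def2-SVP in the gas phase that comes to 64.8 kcal/mol. The blind forecast of 50.0 kcal/mol for the barrier in electronic energy above the minimum at the reactant end of the path at B3LYP-D3(BJ)/def2-SVP in the gas phase lies 14.8 kcal/mol under the calculated value.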